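Two bonds have to be made in `C/[N+:4]([CH2-:9])=[CH:8]/C#N.CC[C:6]#[CH:1]>>CC[C:6]1=[CH:1][CH2:9][N:4](C)[C@H:8]1C#N`, and no drawn bond has to be broken outright: C8-C6 forms and C9-C1 forms, each joining a carbon of one molecule to a carbon of the other, while C6-C1 drops to a double bond and N4-C8 drops to a single bond. The molecule that supplies C8 and C9 is neutral overall but carries formal charges on adjacent atoms. C9 is a methylene end with a formal negative charge, and N4 has a formal positive charge and bears a methyl group. N4 is double-bonded to C8, a carbon with one hydrogen and a cyano group. The partner is a four-carbon alkyne: C1 is its terminal carbon and bears a hydrogen, and C6 bears an ethyl group. The product holds a new five-membered ring with one nitrogen atom and one carbon-carbon double bond. In it the formal charges are gone, the nitrogen is neutral, and C8 is drawn as a stereocentre.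

The numbers of 33 reactions of our own computing, each, as drawn, a 1,3-dipolar cycloaddition of an azomethine ylide to an alkyne, stand together on a card (a summary in numbers, counted over reactions of one class) of this reaction's class; these reactions all pair an azomethine ylide with a terminal alkyne; of each the card counts the path that bonds the substituted carbon of the alkyne to the substituted carbon end of the dipole and takes the dipole in the form with the group on its substituted carbon end trans to its N-methyl group; each holds 8 to 11 non-hydrogen atoms in all. At ωB97M-V/def2-TZVP//B3LYP-D3(BJ)/def2-SVP in the gas phase, all energies are electronic; a barrier counts from the separated molecules. Eight of ten barriers of the card lie between -1.0 kcal/mol and 3.8 kcal/mol; the median is 1.0 kcal/mol; where a barrier bears a minus sign the saddle point lies below the separated molecules. Estimating each member by the median of all the others gives a mean absolute error of 1.9 kcal/mol, and 58% of the members come out within two kcal/mol. This reaction's own estimate, made without it, is 0.9 kcal/mol. 3.9 kcal/mol is the barrier from this reaction's own calculation. This reaction's barrier falls at the upper edge of the span of eight of ten of the card's barriers, within 0.1 kcal/mol of that end. The estimate came out 3.0 kcal/mol too low, a miss larger than the card's mean error of 1.9 kcal/mol. The two forming bonds go by length on the card: the shorter of each reaction with the shorter ones, the longer with the longer; at the saddle point, for the shorter forming bond (C9-C1 here) eight of ten of the card's reactions have 2.29 Å to 2.53 Å, the card estimates 2.44 Å, and the calculation gives 2.30 Å; for the longer forming bond (C8-C6 here) eight of ten of the card's reactions have 2.52 Å to 2.72 Å, the card estimates 2.61 Å, and the calculation gives 2.57 Å.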